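How high is the barrier between this ruthenium hydride and this sulfinyl ketone? Let us put the step on the board, with the hydride complex and the ketone on the left and the amido complex and the alcohol on the right: `Cc1nnc([S@+]([O-])C[C:6](c2ccc(Cl)cc2)=[O:4])s1.[RuH:3]<-1<-2<-3<-4<-5<-6(<-[cH]7[c]2(C)[cH]3[c]4([cH]5[c]76C)C)[N](S(=O)(c2ccc(C)cc2)=O)CC[NH2:5]1>>Cc1nnc([S@+]([O-])C[C@H:6](c2ccc(Cl)cc2)[OH:4])s1.[Ru:3]1<-2<-3<-4<-5<-6([NH:5]CC[N]1S(=O)(=O)c1ccc(cc1)C)<-[c]1(C)[cH]6[c]5([cH]2[c]4([cH]13)C)C`. In kind, the step is a transfer of two hydrogens, one from ruthenium and one from nitrogen, to a carbonyl group. An arrow marks a ligand atom that lends electrons to the metal, and arrows from neighbouring carbons stand together for one side-on hold. A neural network potential named OrbMol v2 supplied energies and structures. Reading the metal first, the ligands on Ru3 at the start include mesitylene and a tosylated ethylenediamine. Ru3 also carries the hydride H3, and N5 carries H5. On the other partner, C6-O4 is the ketone, flanked by a para-chlorophenyl ring and a methylene leading to the sulfinyl group on its thiadiazole. The two drawn molecules lie together as one complex at the start and at the end. As drawn, C6-H3 and O4-H5 form while Ru3-H3 and N5-H5 break.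

The forecaster had the structures, the type of step, the method and a remark on the start, and no number. The forecaster pictured the start as a hydrogen-bonded pair, with N5-H5 aimed at O4 and H3 near C6, and reasoned that little reorganisation was needed to complete the ring of Ru3, H3, C6, O4, H5 and N5. It judged that the electron-rich mesitylene ring made the hydride readier to leave, that the tosyl group on the other nitrogen acidified N5-H5 and let N5 donate into the metal, and that the para-chloroaryl ring and above all the sulfinyl methylene activated the ketone. From these features it expected a low barrier and an early-to-middle saddle point. It reasoned that hydride transfer led proton transfer, with H3 well on its way to C6 and H5 still largely on N5. It weighed the lost carbon-oxygen pi bond, metal hydride and nitrogen-hydrogen bond against the new carbon-hydrogen and oxygen-hydrogen bonds and the amido donation, and judged the step a little uphill, with the alcohol still hydrogen-bonded to the amido nitrogen.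

Now the board gets its numbers, and we begin with the bonds that carry the hydrogens. Ru3-H3 is 1.74 Å at the saddle point, and C6-H3 is 1.44 Å in the transition state. N5-H5 stands at 1.04 Å at the saddle, and O4-H5 stands at 1.76 Å at the saddle point. At this saddle point the hydride is the atom on the move, and the proton stays on nitrogen. The guess of 1.73 Å for Ru3-H3 at the saddle was 0.01 Å too short, and the guess for C6-H3 in the transition structure, 1.55 Å, ended up 0.11 Å too long. Then we write down the frame around these atoms. At the saddle point O4-C6 reads 1.26 Å, and Ru3-N5 is 2.12 Å at the saddle. The angle Ru3-H3-C6 is 151° at the transition state, and the angle N5-H5-O4 measures 157° in the transition state. Bond lengths at the start and the end are left out, as too few were checked. The path runs through to the alcohol, and it is less sure that no ion pair, with the hydride alone moved, lies on the way behind a saddle point of its own.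

We turn to the energies. OrbMol v2 was fitted to ωB97M-V/def2-TZVPD; a small network taught at this level on similar steps corrected its electronic energies. Zero-point energy is missing from the electronic energies, and a hydrogen moves in this step. The scale is gas-phase electronic energy, from the first minimum. On the board we now write a climb of 7.7 kcal/mol to the saddle point. One arrangement and conformer of the partners was followed, and a lower one is not ruled out. The forecast of 7.0 kcal/mol for the barrier turned out 0.7 kcal/mol too low. The end lies 2.7 kcal/mol below the start, and we note a return barrier of 10.4 kcal/mol. For the end minus the start the forecast stood at 1.0 kcal/mol, 3.7 kcal/mol too high.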